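Let us begin with what you can read straight off the drawing, the groups on and next to the reacting atoms, in this reaction: `COC(=O)[c:7]1c(=O)o[cH:5][cH:2][cH:3]1.C[C:4](CO)=[CH2:8]>>COC(=O)[C@@:7]12C(=O)O[C@@H:5]([CH:2]=[CH:3]1)[C@:4](C)(CO)[CH2:8]2`. The step drawn here, read from left to right, is a Diels-Alder reaction of a 2-pyrone with an alkene.

What sits at the two reacting carbons of the ring partner, `COC(=O)[c:7]1[cH:3][cH:2][cH:5]oc1=O`? C7 carries the methyl ester group and has the lactone carbonyl carbon as its neighbour in the ring. C5 carries one hydrogen and is bonded to the ring oxygen. Between them lie C3 and C2, each with one hydrogen. Count around the ring and you reach six atoms: five carbons and one oxygen.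

And the alkene, `[CH2:8]=[C:4](C)CO`? Its double bond joins C4 and C8. C8 is a methylene end with two hydrogens. C4 carries a methyl group and a hydroxymethyl group, and it has no hydrogen.

Which bonds change? Two bonds form: C7-C8 and C5-C4. You can see how the ends pair up: the methylene end joins the carbon with the ester group, and the carbon with the methyl and hydroxymethyl groups joins the carbon beside the ring oxygen. The C8-C4 double bond drops to a single bond. In the ring, C7-C3 and C2-C5 each drop to a single bond, and C3-C2 rises to a double bond.

What is new in the product, `COC(=O)[C@:7]12[CH:3]=[CH:2][C@H:5](OC1=O)[C@:4](C)(CO)[CH2:8]2`? A six-membered carbon ring runs through C7, C3, C2, C5, C4 and C8, and the lactone link bridges C7 and C5. C7 and C4 now each bear four carbons.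

Gas phase, electronic energies, barriers from the separated molecules; the geometries come from B3LYP-D3(BJ)/def2-SVP. This step's barrier is 19.0 kcal/mol at M06-2X/def2-TZVP and 18.9 kcal/mol at ωB97M-V/def2-TZVP: it moves by -0.1 kcal/mol. Of its class 31 steps are computed alike: for them that move has a median of 0.0 kcal/mol, and eight of ten lie between -0.4 kcal/mol and +0.5 kcal/mol: this step lies inside that span. The class's median move, 0.0 kcal/mol, is small: what counts on a next step of this class computed alike is the allowance: the barrier at M06-2X/def2-TZVP with the median added came within 0.5 kcal/mol of the barrier at ωB97M-V/def2-TZVP in eight of ten or more of these steps. Held against this step: the sum, 19.0 kcal/mol, lies 0.1 kcal/mol from the barrier at ωB97M-V/def2-TZVP, 18.9 kcal/mol: inside the allowance.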